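`C[C:7]1=[C:6](c2ccccc2F)[CH2:5][S:1](=O)(=O)[CH2:3]1>>C[C:7]([C:6](c1ccccc1F)=[CH2:5])=[CH2:3].O=[S:1]=O`

`C[C:7]1=[C:6](F)[CH2:5][S:1](=O)(=O)[CH2:3]1>>C[C:7]([C:6](F)=[CH2:5])=[CH2:3].O=[S:1]=O`

One class holds both reactions shown: taken from left to right as drawn, either one is a cheletropic loss of sulfur dioxide from a 3-sulfolene to a diene.

One group separates the two reactions: on C6 the 2-fluorophenyl member carries a 2-fluorophenyl ring, and the fluoro member carries a fluorine atom. On the left-hand side of each reaction stands one molecule, a five-membered ring of S1, C3, C7, C6 and C5, in which S1 bears two oxygen atoms, C7 bears a methyl group, and C6 and C7 share a double bond. On the right-hand side stand two molecules: an open-chain diene and sulfur dioxide, which holds S1 and its two oxygen atoms. The same changes apply to both members. C5-S1 breaks and C3-S1 is lost, and the ring is gone. C5-C6 rises to a double bond, C7-C3 rises to a double bond, and C6-C7 drops to a single bond. The varied group sits on C6, an atom whose bonds change, on each side. On the left-hand side C6 is a ring atom next to C5, which is bonded to S1; on the right-hand side C6 is an inner carbon of the diene, between the methylene end C5 and C7. In the 2-fluorophenyl member the fluorine atom lies further off, on the benzene ring carbon next to the one bonded to C6; in the fluoro member the fluorine atom is itself bonded to C6.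

A difference of 1.0 kcal/mol or less is too close to call; above that, the lower reaction energy is the more negative or less positive one; structures are not part of the comparison: reactants and products are those optimised at B3LYP-D3(BJ)/def2-SVP for both levels; both reaction energies are defined alike: the difference between the separate, relaxed molecules of the two sides, with the left-hand side subtracted; only the level changes; the reaction energies stay electronic and in the gas phase.

Taken at B3LYP/def2-SVP, the reaction energy is 4.7 kcal/mol in the 2-fluorophenyl member's case and -1.2 kcal/mol in the fluoro member's: a difference of 5.9 kcal/mol, and the fluoro member lies lower.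

For the reaction energy at B3LYP-D3(BJ)/def2-SVP the calculation returns 11.2 kcal/mol for the 2-fluorophenyl member and 5.1 kcal/mol for the fluoro member, so that the fluoro member lies 6.1 kcal/mol lower.

The difference, the fluoro member's reaction energy less the 2-fluorophenyl member's, is itself a reaction energy: that of a formal exchange, the fluoro member's reaction run forwards and the 2-fluorophenyl member's run backwards.

From B3LYP/def2-SVP to B3LYP-D3(BJ)/def2-SVP, +6.5 kcal/mol is the shift of the 2-fluorophenyl member's reaction energy and +6.3 kcal/mol that of the fluoro member's; the difference between the two changes by 0.2 kcal/mol, from -5.9 kcal/mol to -6.1 kcal/mol.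

In this class, where 438 pairs of 294 reactions are counted, the median sizes are 7.8 kcal/mol for the shift of a reaction energy and 0.4 kcal/mol for the change of a difference; in eight pairs out of ten the change stays at 1.1 kcal/mol or less; a lower member is named at B3LYP/def2-SVP in 334 pairs; at B3LYP-D3(BJ)/def2-SVP that member stays lower in 312, gives way in none, and the call is too close in 22; the pairs counted for the class include this pair.

If a further pair from the class is to be judged, take the difference at B3LYP-D3(BJ)/def2-SVP to be its value at B3LYP/def2-SVP: within 1.1 kcal/mol of that value eight times out of ten; the lower member stays the lower in 312 of 334 pairs that can be ranked; one reaction energy alone shifts by 7.8 kcal/mol in the median, at least double the 0.4 kcal/mol of a difference; the 1.1 kcal/mol reflects how the differences scatter, not how accurate either level is.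

This pair: a change of 0.2 kcal/mol in the difference, within the 1.1 kcal/mol that covers eight pairs in ten; and the fluoro member keeps the lower reaction energy from B3LYP/def2-SVP to B3LYP-D3(BJ)/def2-SVP.

How often such an estimate holds was counted on some computed cases of the class; for further cases it may hold less often.

The reaction energies are better taken from ωB97M-V/def2-TZVP, which on the same geometries gives +20.1 kcal/mol for the 2-fluorophenyl member and +15.1 kcal/mol for the fluoro member.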